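Student: How close can someone come to the barrier and the saddle point of this step with nothing but the drawn structures to go on?

Tutor: Let us go through it slowly, in the order a person reading the drawing would. The forecaster had the structures, the list of bonds that change, the level and the medium in front of it, and it had no number from the calculation. The step is drawn as `CC(C)[C@H:9](C)[CH2:8][N+:1](C)(C)[O-:2]>>CC(C)[C:9](C)=[CH2:8].C[N:1](C)[OH:2]`. The step drawn here, read from left to right, is a Cope elimination. Read the left side atom by atom. N1 carries a formal positive charge and O2 a formal negative charge. N1 is bonded to O2, to two methyl groups and to C8. C8 is bonded to C9, and C9 carries H9, a methyl group and an isopropyl group. On the right stand two neutral molecules. The H9-O2 bond forms, H9-C9 and C8-N1 break, and C9-C8 rises to a double bond.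

Now look at this the way the forecaster did. The forecaster reasoned that O2 would act as a strong base toward H9. The forecaster pictured one cyclic movement, with H9 passing to O2 and C8-N1 opening. The forecaster argued that the alkyl groups on C9 would stabilize the developing double bond. It also expected them to stabilize partial positive character at C9, but that premise is mistaken: in a Cope elimination the carbon that gives up the proton takes on partial negative character. By the forecaster's reasoning, a tertiary site should make the step somewhat easier than an unsubstituted carbon would, and the forecaster set its barrier with that in mind. For the geometry, it expected H9-C9 to be stretched and C8-N1 to be lengthened with its cleavage still incomplete. The forecaster concluded that the transition state should be central on the path.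

Now for what the calculation found, beginning with the bond that H9 leaves. The optimised structures have H9-C9 at 1.10 Å at the reactant end of the path and then H9-C9 at 1.32 Å at the transition state. The forecast of 1.35 Å for H9-C9 is 0.03 Å longer than the calculated value and counts as a hit. The carbon-nitrogen bond opens with C8-N1 at 1.53 Å at the reactant end of the path and stands next at C8-N1 at 2.09 Å at the transition state. As to that distance, the forecast of 2.00 Å for C8-N1 is 0.09 Å shorter than the calculated value and counts as a hit. The new bond to O2 has H9-O2 at 1.28 Å, and then H9-O2 at 0.97 Å at the product end of the path.

For the look of the saddle point we need two more quantities. By bond order is meant the Wiberg bond order in the IAO basis, by charge the IAO charge, at B3LYP-D3(BJ)/def2-SVP. Around the moving hydrogen the calculation assigns a bond order of 0.46 for H9-C9 at the transition state and a bond order of 0.41 for H9-O2. Among the heavy atoms it assigns a bond order of 0.39 for C8-N1 and a bond order of 1.35 for C9-C8.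

The two atoms that began with formal charges deserve a look as well. O2 goes with a charge of -0.72 e on O2 at the reactant end of the path and then a charge of -0.49 e on O2 at the transition state. N1 goes with a charge of 0.29 e on N1 at the reactant end of the path and then a charge of 0.12 e on N1 at the transition state. H9 itself has a charge of 0.12 e on H9 at the reactant end of the path and then a charge of 0.23 e on H9 at the transition state.

Bond orders can also be read as progress along each change. H9-O2 stands at 50% of its change in bond order, and H9-C9 stands at 51% of its change in bond order. At the transition state, H9-C9 and H9-O2 are about equally far along. C8-N1 stands at 57% of its change in bond order at the transition state. On average the three forming and breaking bonds stand at 52% of their change in bond order. The blind forecast that the transition state would be central holds: the saddle point is central.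

That leaves the energy of the step, and one convention comes with it: unless something else is named, an energy here is an electronic energy at ωB97M-V/def2-TZVP on geometries from B3LYP-D3(BJ)/def2-SVP in the gas phase, and a barrier is counted from the minimum at the reactant end of the path. The step as a whole comes with a -3.3 kcal/mol reaction energy in electronic energy between the minima at the two ends of the path at ωB97M-V/def2-TZVP//B3LYP-D3(BJ)/def2-SVP in the gas phase. The climb itself comes out as a barrier in electronic energy above the minimum at the reactant end of the path at ωB97M-V/def2-TZVP//B3LYP-D3(BJ)/def2-SVP in the gas phase that comes to 27.5 kcal/mol. The blind forecast of 26.0 kcal/mol for the barrier in electronic energy above the minimum at the reactant end of the path at ωB97M-V/def2-TZVP//B3LYP-D3(BJ)/def2-SVP in the gas phase lies 1.5 kcal/mol under the calculated value and counts as a hit.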